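`C/[C:8]([CH3:3])=[C:7](\c1ccc(F)cc1)[CH:2]=[O:9]`

H3-O9 forms and H3-C3 breaks in this reaction: `C/[C:8]([CH3:3])=[C:7](\c1ccc(F)cc1)[CH:2]=[O:9]>>C[C:8](=[CH2:3])/[C:7](c1ccc(F)cc1)=[CH:2]\[OH:9]`. The step drawn here, read from left to right, is a [1,5] sigmatropic shift of hydrogen from a methyl group, cis to the carbonyl group, to the oxygen of an enone or enal, giving a dienol. On the left stands a single molecule, `C[C:8]([CH3:3])=[C:7]([CH:2]=[O:9])c1ccc(F)cc1`, an enal whose aldehyde carbon is C2, with O9 as its carbonyl oxygen. C3 is the carbon of the methyl group that gives up H3, and that methyl group is attached to C8. On the right stands a single molecule again, the dienol `[CH2:3]=[C:8](C)/[C:7](=[CH:2]\[OH:9])c1ccc(F)cc1`, in which H3 is the hydrogen of a new hydroxyl group on O9 and C3 is a terminal methylene carbon. Along the five-atom chain from C3 to O9 the drawing changes at every link: C3-C8 rises to a double bond, C8-C7 drops to a single bond, C7-C2 rises to a double bond, and C2-O9 drops to a single bond. At C7 sits a para-fluorophenyl group. C8 carries a second methyl group beside the one that holds C3 in the reactant. In the product, the C7-C2 double bond is drawn with O9 on the same side as C8. The class is one in which one molecule becomes another; for both reaction energies the reactant side's energy is taken off the product side's: a difference between the reactant and the product, each at its lowest located minimum; the level is B3LYP-D3(BJ)/def2-SVP in the gas phase, for geometries and harmonic frequencies too. A correction of +0.8 kcal/mol leads from this step's reaction energy of 8.3 kcal/mol in electronic energy to 9.1 kcal/mol with zero-point energy. Every vibration keeps some energy even at absolute zero, its zero-point energy; as many molecules leave as entered, and what changes is how stiff the vibrations are. Over 14,077 computed steps of every class in which one molecule becomes another (up to 26 non-hydrogen atoms), the corrections have their median at 0.0 kcal/mol; -0.9 kcal/mol to +1.8 kcal/mol holds four in five; so a step of no known class is estimated by its electronic reaction energy unchanged, with 1.8 kcal/mol as the margin. The 153 steps counted for this class have their median correction at +0.8 kcal/mol, and four in five of the corrections lie between +0.5 kcal/mol and +1.0 kcal/mol; this step's own correction lies inside that range. With the class known, add 0.8 kcal/mol to a further step's electronic reaction energy to get the one with zero-point energy, with a margin of 0.3 kcal/mol, that range's farthest reach from its median; a margin here is on the correction alone, not on the reaction energy's own accuracy. Here the rule by the count of molecules leaves 8.3 kcal/mol as it stands, and the calculation gives 9.1 kcal/mol: a gap of 0.8 kcal/mol, inside that rule's margin of 1.8 kcal/mol. The class's rule on this step: 8.3 kcal/mol plus 0.8 kcal/mol gives 9.1 kcal/mol, which is the computed value to the tenth; here the class's rule comes nearer.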